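Let us put both molecules on the board and read what is drawn. One is `[C-:9]#[O+:3]`, carbon monoxide, with the formal negative charge on C9 and the positive one on O3. The other is `NC(=O)[C:4]1([OH:8])C[CH2:6]1`, a three-membered carbon ring. C4 is a ring carbon that bears two groups, the primary amide and the hydroxyl group made of O8 and H8. C6 is one of the two ring methylenes, and it is bonded directly to C4. The product is `NC(=O)[C:4](C[CH2:6][CH:9]=[O:3])=[O:8]`, an open chain with the amide at one end and an aldehyde at the other.

Now we go through the bonds. C6-C4 breaks, and the ring is gone. C6-C9 forms, and the carbon of carbon monoxide is now attached to the chain. O8-H8 breaks and C9-H8 forms, which moves the hydroxyl hydrogen onto that same carbon and makes it the aldehyde carbon. C4-O8 rises to a double bond, giving the ketone next to the amide. The bond between C9 and O3 is drawn triple on the left of the arrow and double on the right. C9 therefore takes two new partners, H8 and C6. The atoms C4, O8, H8, C9 and C6 close a ring of five at the transition state, and O3 stands outside it.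

What is open? Is there an intermediate along the way? Where on the path does the transition state lie? How far have the four bonds come there? And how high is the barrier?

We need two conventions: the bond orders are of Wiberg's kind, in the IAO basis, and barriers are counted from the complex of the two partners; unless something else is named they are given in electronic energy, in the gas phase, at B3LYP-D3(BJ)/def2-SVP.

We begin at the reactant end and look at where C9 stands relative to H8 and C6, and at the state of the ring bond: at 2% of the stretch of the path in which the bonds change the electronic energy at B3LYP-D3(BJ)/def2-SVP in the gas phase is 10.1 kcal/mol above the complex of the two partners, with C9-H8 at 1.88 Å (bond order 0.10), C6-C9 at 2.56 Å (0.05), O8-H8 at 0.98 Å (0.78), C6-C4 at 1.56 Å (0.89).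

On the question of an intermediate, the path runs in one stage.

As for the position of the saddle point, the transition state comes at 52% of the stretch of the path in which the bonds change, and judged by how far the bond changes have come, the transition state is central.

What about the bonds at that place? In the calculation, C9-H8, O8-H8 and C6-C4 are about equally far along at the transition state. For the remaining carbon-carbon bond we can add that C6-C9 reaches half of its change at 57% of the stretch of the path in which the bonds change.

Next we walk past the top and look at the same four bonds again, asking which oxygen or carbon holds H8 now and what is left between the former ring neighbours: at 74% of the stretch of the path in which the bonds change the electronic energy at B3LYP-D3(BJ)/def2-SVP in the gas phase is 22.9 kcal/mol above the complex of the two partners, with C9-H8 at 1.14 Å (bond order 0.84), C6-C9 at 1.94 Å (0.73), O8-H8 at 1.72 Å (0.06), C6-C4 at 2.08 Å (0.15).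

That leaves the height of the climb. The path we have just walked has a barrier in electronic energy above the complex of the two partners at B3LYP-D3(BJ)/def2-SVP in the gas phase that comes to 41.0 kcal/mol. On the same geometries, the second method yields a barrier in electronic energy above the complex of the two partners at ωB97M-V/def2-TZVP//B3LYP-D3(BJ)/def2-SVP in the gas phase that comes to 50.3 kcal/mol.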